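Start with the drawing, `N#CC[C:5]1=[C:4](Cl)[CH2:6][O:9][C:1](=O)[CH2:2]1>>N#CC[C:5]([C:4](Cl)=[CH2:6])=[CH2:2].O=[C:1]=[O:9]`. The left side is a six-membered ring with one oxygen in it. Now walk around that ring with me. C4 carries the chlorine, C5 carries the cyanomethyl group, and these two atoms share the ring double bond. C6 is a methylene next to C4, and it is bonded to the ring oxygen O9. C1 is the carbonyl carbon of the ester group, and it is bonded to O9 and to the methylene C2, which closes the ring at C5.

What has to change? C2-C1 breaks, and C6-O9 breaks. C2-C5 rises to a double bond, and so does C4-C6. C5-C4 drops to a single bond, and O9-C1 rises to a double bond. The step drawn here, read from left to right, is a retro-hetero-Diels-Alder loss of carbon dioxide from a 3,6-dihydro-2-pyranone to a diene.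

So how high is the saddle point of this step? And when you say "the barrier", which number do you mean? You need a convention before you can answer. What follows is electronic energy at ωB97M-V/def2-TZVP on geometries from B3LYP-D3(BJ)/def2-SVP in the gas phase wherever nothing else is named, with each barrier counted from the reactant at its lowest located minimum. On that footing, the calculation places this step at a barrier of 48.9 kcal/mol in electronic energy above the reactant at its lowest located minimum at ωB97M-V/def2-TZVP//B3LYP-D3(BJ)/def2-SVP in the gas phase.

Now walk through the other kinds of energy, one at a time. What do the zero-point vibrations do? They bring you to a barrier of 46.3 kcal/mol in electronic energy with zero-point energy above the reactant at its lowest located minimum at ωB97M-V/def2-TZVP//B3LYP-D3(BJ)/def2-SVP in the gas phase. Next, take the enthalpy. Here you read a barrier of 46.3 kcal/mol in enthalpy above the reactant at its lowest located minimum at ωB97M-V/def2-TZVP//B3LYP-D3(BJ)/def2-SVP in the gas phase.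

Then comes free energy, with every mode treated as harmonic. You arrive at a barrier of 46.8 kcal/mol in free energy (harmonic, 1 atm) above the reactant at its lowest located minimum at ωB97M-V/def2-TZVP//B3LYP-D3(BJ)/def2-SVP in the gas phase. Put as a shift, going from electronic energy to free energy (harmonic, 1 atm) at B3LYP-D3(BJ)/def2-SVP in the gas phase lowers the barrier, counted from the reactant at its lowest located minimum, by 2.1 kcal/mol.

What about the low modes? Their treatment after Grimme brings a barrier of 46.5 kcal/mol in free energy (low modes after Grimme, 1 atm) above the reactant at its lowest located minimum at ωB97M-V/def2-TZVP//B3LYP-D3(BJ)/def2-SVP in the gas phase.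

One choice remains, the standard state. The standard state of a free energy says at which pressure or concentration each species is taken to stand. Change to the concentration standard and the harmonic treatment gives a barrier of 46.8 kcal/mol in free energy (harmonic, 1 M) above the reactant at its lowest located minimum at ωB97M-V/def2-TZVP//B3LYP-D3(BJ)/def2-SVP in the gas phase. The Grimme treatment at that standard gives a barrier of 46.5 kcal/mol in free energy (low modes after Grimme, 1 M) above the reactant at its lowest located minimum at ωB97M-V/def2-TZVP//B3LYP-D3(BJ)/def2-SVP in the gas phase.

And where does the count begin? One molecule enters this step, and the path has a minimum of its own at the reactant end. Taken from there, the step shows a barrier of 48.9 kcal/mol in electronic energy above the minimum at the reactant end of the path at ωB97M-V/def2-TZVP//B3LYP-D3(BJ)/def2-SVP in the gas phase.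

Where does the step lead? It leads to the diene `C=C(Cl)C(=C)CC#N` and to `O=C=O`. Between the two ends, the calculation finds a reaction energy of 0.9 kcal/mol in electronic energy between the minima at the two ends of the path at ωB97M-V/def2-TZVP//B3LYP-D3(BJ)/def2-SVP in the gas phase. Beside it stands a reaction energy of 0.7 kcal/mol in electronic energy between the minima at the two ends of the path at B3LYP-D3(BJ)/def2-SVP in the gas phase.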